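Which bonds have to be made and which broken, atom by atom, can be read from the labels on the reaction as drawn: `CO/[CH:8]=[CH:10]\C.FC(F)(F)[C:5](=[O:3])[O:2][OH:1]>>CO[C@@H:8]1[C@H:10](C)[O:1]1.FC(F)(F)[C:5]([OH:3])=[O:2]`. As drawn, from left to right, this step is an epoxidation of an alkene by a peracid (the Prilezhaev reaction).

The alkene has its double bond between C8 and C10. C8 bears a methoxy group through its oxygen, plus one hydrogen. C10 bears a methyl group, plus one hydrogen. As drawn, the methoxy and methyl groups stand on the same side of the double bond. The other molecule is trifluoroperacetic acid. Its carbonyl carbon C5 carries a trifluoromethyl group, a double bond to O3 and a single bond to O2. O2 is joined to O1, and O1 carries H1.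

O1 is the atom handed over to the alkene. The O1-O2 bond breaks, and the O1-H1 bond breaks as well, so O1 keeps neither of the partners it had in the peracid. C8-O1 forms and C10-O1 forms, while C10-C8 drops to a single bond. On the peracid side, the H1-O3 bond forms, O2-C5 rises to a double bond and C5-O3 drops to a single bond. No bond to the methoxy group, the methyl group or the trifluoromethyl group changes in this step, and the hydrogens on C8 and C10 stay where they are.

One product holds a new three-membered ring of C8, C10 and O1. The other is trifluoroacetic acid, with O2 as its carbonyl oxygen and the former H1 on O3.

Barriers from the complex of the two partners, in electronic energy, in the gas phase, on geometries optimised at B3LYP-D3(BJ)/def2-SVP. From the separated molecules this step's barrier at B3LYP-D3(BJ)/def2-SVP reads 0.8 kcal/mol; they first bind to a complex 9.8 kcal/mol below them, and from that complex the barriers here are counted. Keep basis-set superposition in mind: with a double-zeta basis, partners that sit close use each other's basis functions, so the complex and the saddle point both come out a few kcal/mol too low relative to the separated molecules. At B3LYP-D3(BJ)/def2-SVP this step's barrier is 10.6 kcal/mol, at B3LYP-D3(BJ)/def2-TZVP 8.3 kcal/mol: a move by -2.3 kcal/mol. The class's own record, 176 steps computed alike: a median move of -1.3 kcal/mol, eight of ten from -2.6 kcal/mol to -0.6 kcal/mol: this step lies inside that span. What to allow for on a next step of this class computed alike: 1.3 kcal/mol around the barrier at B3LYP-D3(BJ)/def2-SVP with the class's median added, as in eight of ten or more of these steps. For this step the sum is 9.3 kcal/mol and the barrier at B3LYP-D3(BJ)/def2-TZVP 8.3 kcal/mol: 1.0 kcal/mol apart, within the allowance; without the median added the miss is 2.3 kcal/mol; this step is itself among the 176 steps counted.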